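What does anyone see first, handed only `C[S@@:5]([CH2:1][CH:8]=[CH2:7])=[N:3]S(=O)(=O)c1cc(F)cc(F)c1>>C[S:5][N:3](S(=O)(=O)c1cc(F)cc(F)c1)[CH2:7][CH:8]=[CH2:1]`? On seeing it the forecaster pictured one cyclic event that would carry the allyl chain from sulfur to nitrogen. As drawn, from left to right, this step is a [2,3] rearrangement of an allyl sulfilimine to an N-allyl sulfenamide.

On the left, sulfur S5 carries a methyl group, the allyl chain through C1 and a double bond to N3, and N3 bears the sulfonyl group with its difluorophenyl ring. On the right, S5 keeps the methyl group and is joined to N3 by a single bond, and the allyl chain hangs from N3 through C7. C7-N3 is the new bond, C1-S5 is lost, C7-C8 drops to a single bond, and C8-C1 rises to a double bond. What has to be known, then? Three things: how high the climb is, how long the two bonds that form and break are at the top, and where on the path that top lies.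

The forecaster reasoned that a weak sulfur-carbon bond would give way to a robust carbon-nitrogen bond. It reasoned that the step should therefore be markedly exothermic. The forecaster argued that the sulfonyl group should reduce the nucleophilicity of N3, and that it should delay bond formation to C7. The forecaster inferred that this deactivation should push the barrier upward. C1-S5 should be clearly stretched at the top. C7-N3 should still be long there. The forecaster assumed that carbon-nitrogen bonds would form late relative to their final length. The forecaster concluded that the transition state should be central.

Does a genuine saddle point exist between the two structures? The optimised structure at the top has a single imaginary frequency of 239i cm-1, and the path has a single stage.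

How high is that top? An energy means nothing until its terms are fixed. The level is ωB97M-V/def2-TZVP//B3LYP-D3(BJ)/def2-SVP in the gas phase, the energies are given in electronic energy and a barrier is counted from the minimum at the reactant end of the path, unless something else is named. The computed climb comes out as an 18.2 kcal/mol barrier in electronic energy above the minimum at the reactant end of the path at ωB97M-V/def2-TZVP//B3LYP-D3(BJ)/def2-SVP in the gas phase. The blind forecast of 22.0 kcal/mol for the barrier in electronic energy above the minimum at the reactant end of the path at ωB97M-V/def2-TZVP//B3LYP-D3(BJ)/def2-SVP in the gas phase turned out 3.8 kcal/mol too high. And what of the other end of the path? The whole step carries a reaction energy of -21.4 kcal/mol in electronic energy between the minima at the two ends of the path at ωB97M-V/def2-TZVP//B3LYP-D3(BJ)/def2-SVP in the gas phase.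

Now the geometry, one bond at a time. The bond that has to break starts with C1-S5 measuring 1.90 Å at the reactant end of the path and reaches C1-S5 measuring 2.39 Å at the transition state. The forecast of 2.35 Å for C1-S5 turned out 0.04 Å too short, which counts as a hit. The forming bond is headed for C7-N3 measuring 1.47 Å at the product end of the path, and the saddle point catches it with C7-N3 measuring 2.37 Å at the transition state. The forecast of 2.25 Å for C7-N3 turned out 0.12 Å too short, which counts as a hit.

A distance needs a second measure beside it. Charges are IAO charges and bond orders are Wiberg bond orders in the IAO basis, at B3LYP-D3(BJ)/def2-SVP. The saddle point has a bond order of 0.25 for C7-N3 at the transition state and a bond order of 0.41 for C1-S5. Inside the allyl chain, the same structure has a bond order of 1.40 for C8-C1 and a bond order of 1.58 for C7-C8.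

What happens to the charges on the atoms involved? The starting structure has S5 with a charge of 0.87 e at the reactant end of the path and N3 with a charge of -0.95 e. The saddle point has S5 with a charge of 0.59 e at the transition state and N3 with a charge of -0.83 e. For the two ends of the allyl chain, the starting structure has C1 with a charge of -0.36 e at the reactant end of the path and C7 with a charge of -0.27 e. At the saddle point the same atoms appear as C1 with a charge of -0.27 e at the transition state and C7 with a charge of -0.20 e.

Which bond carries the motion across the top? Of the stretching of the two forming and breaking bonds in the imaginary mode, C7-N3 makes up 56%.

How far has each bond travelled by then? C7-N3 has covered 25% of the way to its product bond order at the transition state. C1-S5 has covered 48% of the way to its product bond order. At the transition state, C7-N3 is less advanced than C1-S5. And in what sequence do they move? Along the path C1-S5 changes before C7-N3. The calculation assigns the saddle point a synchronicity of 0.68 at the transition state.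

One question remains: where on the path does the top lie? On average the two forming and breaking bonds stand at 36% of their change in bond order at the transition state. The blind forecast that the transition state would be central does not hold: this is an early transition state.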